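`C/[N:1]=[C:5](\C(F)(F)F)[O:2][c:6]1ccc([N+](=O)[O-])cc1>>C[N:1]([C:5](C(F)(F)F)=[O:2])[c:6]1ccc([N+](=O)[O-])cc1`

`CCc1cc[c:6]([O:2]/[C:5](C(F)(F)F)=[N:1]/C)cc1>>CCc1cc[c:6]([N:1](C)[C:5](C(F)(F)F)=[O:2])cc1`

One class holds both reactions shown: taken from left to right as drawn, either one is a Chapman rearrangement.

Same reacting atoms in the nitro member and the ethyl member: N1, O2, C5 and C6, numbered alike in both drawings. On the left-hand side of each, C6 is a carbon of a benzene ring and carries O2. O2 is singly bonded to C5, C5 carries a trifluoromethyl group and is doubly bonded to N1, and N1 carries a methyl group. That makes an open chain running from the ring through O2 and C5 to N1. On the right-hand side of each, the benzene ring stands on N1 through C6. N1 carries three groups: the methyl group, the ring and C5. C5 carries the trifluoromethyl group and O2, and O2 is a carbonyl oxygen, bonded to C5 alone.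

Bond changes, once for both members: C6-N1 forms and C6-O2 breaks. O2-C5 rises to a double bond, and C5-N1 drops to a single bond.

The one changed group is the ring substituent: a nitro group in the nitro member, an ethyl group in the ethyl member. On both sides of each reaction it stands on the ring carbon across from C6, with two ring carbons between it and C6 either way round the ring. That puts it neither on an atom whose bonds change nor next to one.

Reaction energies are ranked with their signs, the more negative being the lower, and not ranked at 1.0 kcal/mol or less apart; reactants and products keep their gas-phase structures, and the solvent model is applied to these in a single-point calculation; the four reaction energies are electronic energies, computed at B3LYP-D3(BJ)/def2-SVP; either member's reaction energy is a difference between the reactant and the product, each at its lowest located minimum: right-hand side less left-hand side.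

In the gas phase the nitro member shows a reaction energy of -19.8 kcal/mol, the ethyl member one of -22.1 kcal/mol: the ethyl member is lower in reaction energy by 2.3 kcal/mol.

In a conductor-like polarizable continuum model of toluene the reaction energy of the nitro member is -21.5 kcal/mol and that of the ethyl member -23.7 kcal/mol; the ethyl member's reaction energy is the lower of the two, by 2.2 kcal/mol.

Subtracting the nitro member's reaction energy from the ethyl member's gives the energy of a formal exchange: the ethyl member's reaction forwards, the nitro member's backwards.

The step from the gas phase to the conductor-like model of toluene changes the reaction energy of the nitro member by -1.7 kcal/mol and that of the ethyl member by -1.6 kcal/mol; the difference reads -2.3 kcal/mol in the gas phase and -2.2 kcal/mol in the conductor-like model of toluene and so changes by 0.1 kcal/mol.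

Within the class (178 counted pairs from 132 reactions), one reaction energy shifts by 0.7 kcal/mol and a pair's difference by 0.2 kcal/mol (median sizes); in eight pairs out of ten the difference changes by 0.5 kcal/mol at most; of 67 pairs with a lower member in the gas phase, that member is still the lower in the conductor-like model of toluene in 53, the other one in none, and the call is too close in 14; this pair was itself counted.

If the pair is a new one of this class, the difference in the gas phase serves as the estimate in the conductor-like model of toluene, to within 0.5 kcal/mol eight times out of ten; of the 67 ranked pairs the ranking survives in 53; single reaction energies are shifted at least twice as much, 0.7 kcal/mol against 0.2 kcal/mol in the median; the accuracy of the continuum model is not what these counts test.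

This pair: a change of 0.1 kcal/mol in the difference, within the 0.5 kcal/mol that covers eight pairs in ten; and the ethyl member keeps the lower reaction energy from the gas phase to the conductor-like model of toluene.

How often such an estimate holds was counted on some computed cases of the class; for further cases it may hold less often.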